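Start with what you can read off the drawing: `C/[N:7]=[CH:9]/[CH-:5][N+:8]#[C:3]C#N>>C[n:7]1[cH:9][cH:5][n:8][c:3]1C#N`. The step drawn here, read from left to right, is a ring closure of a C-imidoyl nitrile ylide to an imidazole. Which groups sit at the reacting atoms? N7 carries a methyl group and a double bond to C9. C3 carries a cyano group and a triple bond to N8, and N8 bears the formal plus charge. What links the two ends? C5, with one hydrogen and the formal minus charge, is bonded to C9 and to N8. Which bonds change? C3-N7 forms. C9-N7 drops to a single bond, C5-C9 rises to a double bond, and C3-N8 is drawn double in the product. What do you get? Both formal charges are gone, and the new bond closes a five-membered ring, with N7 now bonded to C3, C9 and the methyl carbon. Counted from the reactant at its lowest located minimum: electronic energies, gas phase, geometries from B3LYP-D3(BJ)/def2-SVP throughout. 4.3 kcal/mol at B3LYP-D3(BJ)/def2-SVP, 5.7 kcal/mol at B3LYP-D3(BJ)/def2-TZVP: this step's barrier moves by +1.4 kcal/mol between the two. Among the 77 steps of its class computed alike the median move is +0.3 kcal/mol; between -0.1 kcal/mol and +0.8 kcal/mol lie eight of ten: this step lies over the upper end of that span. Little comes from the class's median move, +0.3 kcal/mol, so look to the allowance; what carries over to a next step computed alike is the barrier at B3LYP-D3(BJ)/def2-SVP plus the class's median, with an allowance of 0.5 kcal/mol, as an estimate of the barrier at B3LYP-D3(BJ)/def2-TZVP: the sum lay that near in eight of ten or more of the steps counted. Before anything is added, this step's two barriers stand 1.4 kcal/mol apart; the median puts the sum at 4.6 kcal/mol, a distance of 1.1 kcal/mol: outside the allowance. This step is one of the 77 steps counted.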